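The five-membered ring of `O=C(C(F)(F)F)[C:8]1=[CH:7][CH2:5][C:1](=[O:3])[CH2:2]1` holds the ketone carbon C1, bearing O3, between the methylene carbons C2 and C5, and a trifluoroacetyl group sits on the alkene carbon C8, which is bonded to C2 and double-bonded to C7. The step as drawn is `O=C(C(F)(F)F)[C:8]1=[CH:7][CH2:5][C:1](=[O:3])[CH2:2]1>>[O+:3]#[C-:1].O=C(C(F)(F)F)[C:8]([CH:7]=[CH2:5])=[CH2:2]`. The step drawn here, read from left to right, is a cheletropic loss of carbon monoxide from a cyclic ketone to a diene. Between the two sides, C5-C1 and C2-C1 break, C5-C7 and C8-C2 rise to double bonds, C7-C8 drops to a single bond, and C1-O3 rises to a triple bond.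

From the structures the forecaster reasoned that breaking two carbon-carbon single bonds in one step would be costly. It expected that cost to stand even against the gain from the carbon-oxygen triple bond and the diene conjugation. The forecaster expected the conjugating acyl group to trim the barrier. On the balance of the whole step, the forecaster reasoned that two carbon-carbon bonds and a ketone carbon-oxygen double bond would be traded for a diene and carbon monoxide. It expected the products to lie uphill on electronic energy alone, and it expected the extra conjugation of the acyl diene to hold that climb down.

For the numbers that follow, energies are given in electronic energy at ωB97M-V/def2-TZVP//B3LYP-D3(BJ)/def2-SVP in the gas phase, unless something else is named, and a barrier is counted from the reactant at its lowest located minimum. The calculation places the saddle point at a barrier of 54.5 kcal/mol in electronic energy above the reactant at its lowest located minimum at ωB97M-V/def2-TZVP//B3LYP-D3(BJ)/def2-SVP in the gas phase. The blind forecast of 47.0 kcal/mol for the barrier in electronic energy above the reactant at its lowest located minimum at ωB97M-V/def2-TZVP//B3LYP-D3(BJ)/def2-SVP in the gas phase came out 7.5 kcal/mol too low.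

Next in the series comes a barrier of 52.2 kcal/mol in electronic energy with zero-point energy above the reactant at its lowest located minimum at ωB97M-V/def2-TZVP//B3LYP-D3(BJ)/def2-SVP in the gas phase. After that stands a barrier of 52.7 kcal/mol in enthalpy above the reactant at its lowest located minimum at ωB97M-V/def2-TZVP//B3LYP-D3(BJ)/def2-SVP in the gas phase. The series goes on to a barrier of 51.7 kcal/mol in free energy (harmonic, 1 atm) above the reactant at its lowest located minimum at ωB97M-V/def2-TZVP//B3LYP-D3(BJ)/def2-SVP in the gas phase. The treatment of the low modes gives a barrier of 51.8 kcal/mol in free energy (low modes after Grimme, 1 atm) above the reactant at its lowest located minimum at ωB97M-V/def2-TZVP//B3LYP-D3(BJ)/def2-SVP in the gas phase. A standard state names the reference concentration or pressure at which the free energy of a species is quoted. On the other standard state the calculation has a barrier of 51.7 kcal/mol in free energy (harmonic, 1 M) above the reactant at its lowest located minimum at ωB97M-V/def2-TZVP//B3LYP-D3(BJ)/def2-SVP in the gas phase. Alongside it stands a barrier of 51.8 kcal/mol in free energy (low modes after Grimme, 1 M) above the reactant at its lowest located minimum at ωB97M-V/def2-TZVP//B3LYP-D3(BJ)/def2-SVP in the gas phase.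

All these values share one starting point, and the reactant end of the path offers a second. From that end the climb comes to a barrier of 53.3 kcal/mol in electronic energy above the minimum at the reactant end of the path at ωB97M-V/def2-TZVP//B3LYP-D3(BJ)/def2-SVP in the gas phase.

The step ends in `[C-]#[O+]` and `C=CC(=C)C(=O)C(F)(F)F`. Across the path the calculation has a 25.2 kcal/mol reaction energy in electronic energy between the minima at the two ends of the path at ωB97M-V/def2-TZVP//B3LYP-D3(BJ)/def2-SVP in the gas phase. A second value for the same pair of ends is a 29.7 kcal/mol reaction energy in electronic energy between the minima at the two ends of the path at B3LYP-D3(BJ)/def2-SVP in the gas phase. The third value is a 28.3 kcal/mol reaction energy in electronic energy between the separate, relaxed molecules of the two sides at ωB97M-V/def2-TZVP//B3LYP-D3(BJ)/def2-SVP in the gas phase. On the energy of the whole step, the blind forecast of 17.0 kcal/mol for the reaction energy in electronic energy between the separate, relaxed molecules of the two sides at ωB97M-V/def2-TZVP//B3LYP-D3(BJ)/def2-SVP in the gas phase came out 11.3 kcal/mol too low.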